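Question: for the ring closure `O[CH:4]=[CH2:1].[H]/[N:6]=[N:9]/[C-:3]=[NH2+]>>N[C:3]1=[N:9][NH:6][CH2:1][CH:4]1O`, how high is the barrier, how long are the two forming bonds at the transition state, and where on the path does the transition state lie?

On seeing the structures, the forecaster thought of a cycloaddition in which a three-atom unit adds across a carbon-carbon double bond. The drawn structures show what has to happen. The bonds C4-C3 and C1-N6 form, and a ring of five atoms appears in the product. C4 bears the hydroxyl group, and C1 is the methylene end of the alkene. C3 is drawn with a negative formal charge and sits next to a nitrogen drawn with a positive one. N6 bears a hydrogen atom.

The forecaster reasoned that no bond has to break. The step should therefore release much energy, and the transition state was expected to come before the midpoint of the path. The forecaster argued that C3 would be the nucleophilic end of the three-atom unit and that N6 would be its electrophilic end. In the alkene, the hydroxyl group was expected to push density toward C1, and C4 was thought to be the relatively electrophilic end. To the forecaster, each new bond would then join a nucleophilic atom to an electrophilic one, and that pairing should bring the barrier down. The forecaster thought that the amino group next to C3 would stabilise the three-atom unit and would take back part of this advantage. On balance the barrier was expected to lie somewhat below what is usual for additions of this kind. For the geometry, the forecaster judged that C3 would be the strongest nucleophilic site present. It reasoned that the contact between C4 and C3 should be the tighter of the two at the transition state, and that the contact between C1 and N6 should be the wider one. Both distances were expected to be long against the finished bonds.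

Now to the calculation. To fix the names, partner A is `[H]/[N:6]=[N:9]/[C-:3]=[NH2+]`, which bears C3, N6 and N9, and partner B is `[CH2:1]=[CH:4]O`, which bears C1 and C4. As to the course of the path, the path has a single stage. The reacting atoms form a ring of five atoms at the saddle point, which carries a single imaginary frequency of 380i cm-1. Within that mode, C4-C3 makes up 54% of the stretching of the two forming bonds in the imaginary mode, and C1-N6 makes up 46% of the stretching of the two forming bonds in the imaginary mode.

The geometry comes next, one bond at a time. The optimised saddle point has C4-C3 at 2.24 Å at the transition state. For this carbon-carbon contact, the forecast of 2.15 Å for C4-C3 came out 0.09 Å too short, which counts as a hit. The finished ring has C4-C3 at 1.52 Å at the product end of the path. The other contact stands in the same structure with C1-N6 at 2.34 Å at the transition state. The forecast of 2.30 Å for C1-N6 came out 0.04 Å too short, which counts as a hit. In the finished ring the calculation finds C1-N6 at 1.47 Å at the product end of the path.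

How far have the bonds come at that point? A word on terms is needed: by bond order is meant the Wiberg bond order in the IAO basis, by charge the IAO charge, at B3LYP-D3(BJ)/def2-SVP. For the two new bonds, the bond order of C4-C3 at the transition state, 0.28, and that of C1-N6, 0.27, are about the same. Two of the bonds that give up order show a C4-C1 bond order of 1.58 at the transition state and an N6-N9 bond order of 1.46. In the drawn reaction, the bond from C3 to the amino nitrogen also drops from double to single, and C3-N9 rises from single to double. Counted as progress, on average the two forming bonds stand at 28% of their change in bond order. On the place of the saddle point along the path, the blind forecast that the transition state would be early holds: the transition state is early.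

The energies remain. The convention is this: unless something else is named, an energy here is an electronic energy at ωB97M-V/def2-TZVP on geometries from B3LYP-D3(BJ)/def2-SVP in the gas phase, and a barrier is counted from the complex of the two partners. The whole step comes with a reaction energy in electronic energy between the minima at the two ends of the path at ωB97M-V/def2-TZVP//B3LYP-D3(BJ)/def2-SVP in the gas phase that comes to -58.4 kcal/mol. For the climb, two other functionals may be heard beforehand. One of them yields a barrier of 18.1 kcal/mol in electronic energy above the complex of the two partners at B3LYP-D3(BJ)/def2-SVP in the gas phase. Another yields a barrier of 17.5 kcal/mol in electronic energy above the complex of the two partners at M06-2X/def2-TZVP//B3LYP-D3(BJ)/def2-SVP in the gas phase. The reference functional of this answer returns a barrier of 16.9 kcal/mol in electronic energy above the complex of the two partners at ωB97M-V/def2-TZVP//B3LYP-D3(BJ)/def2-SVP in the gas phase. Against that value, the blind forecast of 13.0 kcal/mol for the barrier in electronic energy above the complex of the two partners at ωB97M-V/def2-TZVP//B3LYP-D3(BJ)/def2-SVP in the gas phase came out 3.9 kcal/mol too low.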